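`CC(=O)C1(C(C)=O)C[CH:1]([S@@:9](C)=[O:5])[CH2:7]1`

Let us begin with the bonds to be made and broken among H7, O5, C7, C1 and S9, in this step: `CC(=O)C1(C(C)=O)C[CH:1]([S@@:9](C)=[O:5])[CH2:7]1>>CC(=O)C1(C(C)=O)C[CH:1]=[CH:7]1.C[S:9][OH:5]`. As drawn, from left to right, this step is a sulfoxide syn elimination.

What do you have on the left? One molecule, built on a four-membered carbon ring. One ring carbon carries two acetyl groups. Its neighbours in the ring are C7 and an unlabelled methylene carbon, and C1 closes the ring between those two. C7 is a methylene carbon too, and H7 is one of its two hydrogens. C1 holds one hydrogen and the sulfur S9. S9 carries a methyl group and is drawn with a double bond to O5.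

Which bonds change? H7-O5 is the new bond on the right. H7-C7 breaks and C1-S9 breaks, so H7 passes from C7 to O5 and S9 leaves the ring. What becomes of C7 and C1? C7-C1 rises to a double bond.

What do you have on the right? Two molecules. One is a cyclobutene, with C7 and C1 as its alkene carbons. In the other, S9 bears the methyl group and a single bond to O5, and O5 bears the former H7.

By reaction energy is meant the difference between the separate, relaxed molecules of the two sides; the comparison is of electronic energies in the gas phase; the two levels differ in how the energy is computed, not in the structures: the geometries are those of B3LYP-D3(BJ)/def2-SVP.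

The reaction energy of this step is 22.9 kcal/mol at B3LYP-D3(BJ)/def2-SVP, 27.5 kcal/mol at B3LYP-D3(BJ)/def2-TZVP; that is a shift of +4.6 kcal/mol.

Among the 121 steps counted for this class, the shift has its median at +4.7 kcal/mol; +2.9 kcal/mol to +6.1 kcal/mol holds eight of ten; this step is not among those counted; it lies inside that span.

As to a further step of the class, add 4.7 kcal/mol to the value at B3LYP-D3(BJ)/def2-SVP, and the result estimates that step's reaction energy at B3LYP-D3(BJ)/def2-TZVP, with a margin of 1.8 kcal/mol, that span's farthest reach from its median; such a margin covers the move from one level to the other and says nothing of the error left at the second.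

On this step: 22.9 kcal/mol plus 4.7 kcal/mol gives 27.6 kcal/mol, against 27.5 kcal/mol at B3LYP-D3(BJ)/def2-TZVP; the two values lie 0.1 kcal/mol apart, inside the margin; without the median shift the two values lie 4.6 kcal/mol apart.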